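`CC[C:7]#[N+:2][CH-:5][CH:8]=[C:1](C)[CH3:3]`

An ethyl group sits on the nitrile carbon C7, and the terminal vinyl carbon C1 bears two methyl groups, one of which is C3 with its hydrogen H3: `CC[C:7]#[N+:2][CH-:5][CH:8]=[C:1](C)[CH3:3]>>CC/[CH:7]=[N:2]/[CH:5]=[CH:8]\[C:1](C)=[CH2:3]`. The step drawn here, read from left to right, is a [1,6] shift of hydrogen from a methyl group, cis to the dipole on the far carbon of the vinyl group, to the nitrile carbon of a C-vinyl nitrile ylide, giving a 2-azatriene. In the reactant, C7 carries no hydrogen and is triply bonded to N2, which bears the formal positive charge; the formal negative charge stands on C5, a carbon with one hydrogen, joined to N2 and to C8. H3 passes from C3 to C7: the H3-C3 bond breaks and the H3-C7 bond forms. C3 becomes a methylene end, C3-C1 rises to a double bond, C1-C8 drops to a single bond and C8-C5 rises to a double bond. The triple bond at C7 is drawn double in the product, which has no formal charges. C7 there holds the former H3 and the ethyl group. Every structure stays as optimised in the gas phase; a solvent model changes the energy alone; as its zero a barrier has the reactant at its lowest located minimum; all barriers rest on electronic energies from B3LYP-D3(BJ)/def2-SVP. This step's barrier stands at 13.5 kcal/mol in the gas phase and at 14.1 kcal/mol in a conductor-like polarizable continuum model of toluene: a change of +0.6 kcal/mol. Taking the 166 counted steps of the class together, the median shift of the barrier is +0.6 kcal/mol; eight of ten lie between +0.4 kcal/mol and +0.8 kcal/mol; this step is one of the counted; it lies within that span. For a further step that belongs to this class, the class's rule gives that step's barrier in the conductor-like model of toluene as the one in the gas phase plus 0.6 kcal/mol; the margin on that is 0.2 kcal/mol, the farthest that the span runs from its median; the margin tells how well the one medium's barrier can stand in for the other's, nothing on the continuum model's accuracy. Put to this step, the rule gives 13.5 kcal/mol plus 0.6 kcal/mol, or 14.1 kcal/mol: to the tenth the barrier computed in the conductor-like model of toluene; without the 0.6 kcal/mol of the rule the gap is 0.6 kcal/mol.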